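How far along its path does the saddle point of this step lie, and does the step stand where others of its class stand?

Good question, and we begin with the drawing, reading off the groups on and next to the reacting atoms: `[CH3:5][OH:6].CC(C)(C)C/[CH:3]=[N:8]/C>>[CH2:5]=[O:6].CC(C)(C)C[CH2:3][NH:8]C`. Two molecules stand on the left. One is `[CH3:5][OH:6]`, methanol. Its C5 carries three hydrogens, H5 among them, and a single bond to O6, and O6 carries H6. C5 bears no carbon group at all. The other is `C/[N:8]=[CH:3]/CC(C)(C)C`, an imine, with C3-N8 drawn as a double bond. C3 carries one hydrogen and a methylene group, and that methylene group carries a tert-butyl group. The methylene group thus lies between C3 and a quaternary carbon with its three methyl groups. N8 carries a methyl group and no hydrogen. On the right stand `C=O`, formaldehyde, and `CNCCC(C)(C)C`, a secondary amine.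

As drawn, from left to right, this step is an uncatalysed transfer of two hydrogens from an alcohol to an imine.

Now take the atoms one at a time. H5 starts on C5 and ends on C3: H5-C5 breaks and H5-C3 forms. H6 starts on O6 and ends on N8: O6-H6 breaks and H6-N8 forms. That makes two bonds that form and two that break, all four in the same step. Two further bonds keep their atoms and change their order: C5-O6 rises to a double bond, and C3-N8 drops to a single bond.

Count what each atom ends with. C5 has two hydrogens and its double bond to O6. O6 has no hydrogen. C3 has two hydrogens, the former H5 among them, with the methylene neighbour still in place. N8 has the former H6, its methyl group and its single bond to C3. The methyl group on N8, the methylene group on C3 and the tert-butyl group beyond it come through unchanged, as none of their bonds stands among those that change. The heavy atoms of the two molecules stay unconnected on both sides of the arrow: only hydrogens cross between them. H5 travels from carbon to carbon, H6 from oxygen to nitrogen. The alcohol gives from C5 and O6, the two ends of one bond, and the imine takes at C3 and N8, the two ends of another.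

Counted from the complex of the two partners, the energies are electronic, at B3LYP-D3(BJ)/def2-SVP in the gas phase; how far a bond has come is measured by the share made of its change in Wiberg bond order from end to end of the path. 33.8 kcal/mol is the barrier, +9.0 kcal/mol the reaction energy. The saddle point has H5-C3 at 1.53 Å (bond order 0.33), H6-N8 at 1.12 Å (bond order 0.63), H5-C5 at 1.28 Å (bond order 0.60) and O6-H6 at 1.41 Å (bond order 0.26). The 38 steps of its class, computed alike, have a median of 52% for how far the four forming and breaking bonds have come at the saddle point, and eight of ten lie between 49% and 56%; here it is 52% on the mean: this step lies inside that span. These steps split at their median reaction energy, +2.2 kcal/mol: the less uphill half has its saddle points at a median of 50%, the other half at 53%: in this class the bonds have come less far at the saddle points of the less uphill steps; this step is of the more uphill half. Three classes, computed alike and ordered by their median reaction energies, each with that median and, behind it, the median of how far the bonds have come at its saddle points: a 1,3-dipolar cycloaddition of an azimine to an alkyne, 298 steps: -50.3 kcal/mol, 30%; a transfer of two hydrogens from an amine borane to an imine, 53 steps: -19.8 kcal/mol, 38%; this step's class, 38 steps: +2.2 kcal/mol, 52%. Within 4 points of the median of this step's class: there lie eight of ten or more of its steps, and so much a next step of the class has to allow for; less far the less uphill that next step is.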